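`c1cc([C@H:1]2[N:9]=[CH:3][CH2:4]2)ccn1`

One bond has to break in this step: C4-C1, the ring bond between the carbon that carries the pyridine ring and the methylene carbon. The drawn structures show no new bond between atoms that were apart. Three bonds change their order instead: C4-C3 rises to a double bond, N9-C1 rises to a double bond, and C3-N9 drops to a single bond.

Written out, the reaction is `c1cc([C@H:1]2[N:9]=[CH:3][CH2:4]2)ccn1>>c1cc(/[CH:1]=[N:9]\[CH:3]=[CH2:4])ccn1`. On the left, C1, N9, C3 and C4 make up a four-membered ring with a double bond between C3 and N9, and C1 is a stereocentre bearing a hydrogen and the pyridine ring. On the right, these four atoms stand in an open chain: C1 joined to N9, N9 to C3, and C3 to C4, with double bonds at N9-C1 and C4-C3. The pyridine ring stands on C1 on both sides, and none of its bonds is among those that change. The stereocentre at C1 is gone on the right.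

As drawn, from left to right, this step is a four-electron ring opening of a 1-azetine.

Several things remain open: the number of stages on the way from the ring to the chain, the place and height of the saddle point, and the progress of the one bond that breaks. What follows is electronic energy at B3LYP-D3(BJ)/def2-SVP in the gas phase wherever nothing else is named, with each barrier counted from the minimum at the reactant end of the path. Bond orders are Wiberg bond orders in the IAO basis.

Start with the distance between C4 and C1: at 2% of the stretch of the path in which the bonds change the electronic energy at B3LYP-D3(BJ)/def2-SVP in the gas phase is 10.3 kcal/mol above the minimum at the reactant end of the path, with C4-C1 at 1.74 Å (bond order 0.91).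

How many stages does the path have? The path has a single stage.

Where on the path does the transition state lie? The transition state comes at 44% of the stretch of the path in which the bonds change. Judged by how far the bond changes have come, the transition state is central.

How high is that saddle point? The calculation arrives at a barrier in electronic energy above the minimum at the reactant end of the path at B3LYP-D3(BJ)/def2-SVP in the gas phase that comes to 34.3 kcal/mol, beside a barrier in electronic energy above the minimum at the reactant end of the path at ωB97M-V/def2-TZVP//B3LYP-D3(BJ)/def2-SVP in the gas phase that comes to 38.8 kcal/mol.

How far apart do C4 and C1 stand at the top of the climb? At 44% of the stretch of the path in which the bonds change the electronic energy at B3LYP-D3(BJ)/def2-SVP in the gas phase is 34.3 kcal/mol above the minimum at the reactant end of the path, with C4-C1 at 2.16 Å (bond order 0.53).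

Where along the stretch does the break of C4-C1 reach its midpoint? C4-C1 is half changed at 46% of the stretch of the path in which the bonds change.

Past the saddle point, the pair to watch remains C4 and C1: at 72% of the stretch of the path in which the bonds change the electronic energy at B3LYP-D3(BJ)/def2-SVP in the gas phase is 22.5 kcal/mol above the minimum at the reactant end of the path, with C4-C1 at 2.40 Å (bond order 0.20).

At 72% of that stretch the path is not yet at its end: the energy there lies 28.8 kcal/mol above the minimum at the product end of the path. The step comes with a reaction energy of -6.3 kcal/mol in electronic energy between the minima at the two ends of the path at B3LYP-D3(BJ)/def2-SVP in the gas phase.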